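In `c1c(-n2cncc2)ccc(c1)-c1cc([c:2]([O-:3])nn1)C(N)=O.C[CH2:1][Br:4]>>c1(ccc(cc1)-n1cncc1)-c1nn[c:2](c(c1)C(N)=O)[O:3][CH2:1]C.[Br-:4]` one bond has to be made, O3-C1, and one has to be broken, C1-Br4. As drawn, the step is a substitution of halide by an aryloxide.

Read off the structures, O3 carries the negative charge of the substrate and is bonded to C2, a carbon of the six-membered ring with two adjacent nitrogens. C1 is the methylene carbon of the bromoethane, bonded to Br4 and to a methyl group. In the products O3 bears the ethyl group, and Br4 stands alone as bromide, carrying the charge.

How high is the saddle point between these two sides? Is that height one number or several? Which kind of energy is quoted, and which zero lies under it?

For a first number, the zero is the separate molecules, in gas-phase electronic energy, except where stated. OrbMol v2 (a neural network potential) yielded the structures and energies. In the calculation the step faces a barrier that comes to 9.3 kcal/mol in electronic energy above the isolated molecules. The path began from one starting conformer.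

Does this number stay the same when the kind of energy changes? Free energy here treats the low modes after Grimme: each vibration's entropy lies between that of a harmonic oscillator and that of a free rotor, the softer the vibration the closer to the rotor, and zero-point energy and enthalpy stay harmonic. Free energy (298 K, 1 atm, Grimme's treatment of low modes) instead of electronic energy raises the barrier from the separated molecules by 12.9 kcal/mol. The same saddle point carries a barrier that comes to 22.2 kcal/mol in free energy above the isolated molecules.

And the zero? The substrate and the bromoethane can also be counted as a bound pair, a minimum of its own on the reactant side. How far apart do the zeros lie? From the complex of the two partners the electronic barrier is 10.6 kcal/mol higher than from the separate molecules. The saddle point then carries a barrier that comes to 19.9 kcal/mol in electronic energy above the complex of the two partners.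

What does free energy make of the same zero? The computation gives a barrier that comes to 20.7 kcal/mol in free energy above the complex of both partners. The potential was fitted to ωB97M-V/def2-TZVPD.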